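What happens in `[H]/[N:7]=[C:5](/C)N.C[CH:1]1C[CH:9]1[CH3:6]>>C[CH:5](N)[NH:7][CH:1](C)C[CH:9]=[CH2:6]`, how high is the climb, and what does the transition state look like?

The forecaster thought that the cyclopropane ring would play the part an alkene plays in an ene reaction. It reasoned that the ring bond C1-C9 would stand in for the pi bond, that H6 on C6 would be the allylic hydrogen, and that the carbon-nitrogen double bond would be the enophile.

Let us read the drawing patiently before going on. Partner A is `C[CH:1]1C[CH:9]1[CH3:6]`, which bears C1, C6, H6 and C9, and partner B is `[H]/[N:7]=[C:5](/C)N`, which bears C5 and N7. In partner A, C1 and C9 are neighbours in a three-membered ring, with a methyl group on C1 and the methyl carbon C6 on C9. In partner B, C5 carries a methyl group and an amino group and is double-bonded to N7. Comparing the two sides of the arrow, C1-N7 and H6-C5 form while C6-H6 and C1-C9 break. C9-C6 rises to a double bond and C5-N7 drops to a single bond. The reacting atoms N7, C5, H6, C6, C9 and C1 form a ring of six atoms at the transition state.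

Now back to the reasoning from the structures. The forecaster expected this opening to be much harder than an ordinary ene reaction. It reasoned that a ring single bond would be a poor donor compared with a pi bond. It argued that the hydrogen transfer and ring opening would have to cross an awkward, puckered array. It thought that the amidine would be a sluggish enophile because the amino group should push electron density into the double bond and make C5 a reluctant acceptor of hydrogen. The forecaster inferred its barrier from these hurdles. It pictured the breaking bond as stretched and expected the forming C1-N7 bond to have a similar length. The forecaster reasoned that bond breaking and bond making would be balanced and that the transition state would stand centrally on the path.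

Now for the calculation: what follows is electronic energy at ωB97M-V/def2-TZVP on geometries from B3LYP-D3(BJ)/def2-SVP in the gas phase wherever nothing else is named, with each barrier counted from the complex of the two partners. How high is the climb? The calculation gives a barrier in electronic energy above the complex of the two partners at ωB97M-V/def2-TZVP//B3LYP-D3(BJ)/def2-SVP in the gas phase that comes to 88.8 kcal/mol. The blind forecast of 50.0 kcal/mol for the barrier in electronic energy above the complex of the two partners at ωB97M-V/def2-TZVP//B3LYP-D3(BJ)/def2-SVP in the gas phase was 38.8 kcal/mol too low. Beside that climb stands a reaction energy in electronic energy between the minima at the two ends of the path at ωB97M-V/def2-TZVP//B3LYP-D3(BJ)/def2-SVP in the gas phase that comes to 2.2 kcal/mol.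

Next, the geometry, beginning with the ring bond. The path opens with C1-C9 measuring 1.52 Å at the reactant end of the path, and the optimised saddle point has C1-C9 measuring 2.13 Å at the transition state. The forecast of 2.10 Å for C1-C9 was 0.03 Å too short, which counts as a hit.

For the bond to nitrogen, the yardstick is C1-N7 measuring 1.46 Å at the product end of the path, and the saddle point has C1-N7 measuring 2.19 Å at the transition state. The forecast of 2.05 Å for C1-N7 was 0.14 Å too short, which counts as a hit.

Then there is the hydrogen on its way between two carbons. It starts from C6-H6 measuring 1.10 Å at the reactant end of the path and arrives at H6-C5 measuring 1.10 Å at the product end of the path. In between, the saddle point has C6-H6 measuring 1.38 Å at the transition state and H6-C5 measuring 1.35 Å.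

To follow the electrons, we need one convention: charges are IAO charges and bond orders are Wiberg bond orders in the IAO basis, at B3LYP-D3(BJ)/def2-SVP. Around the hydrogen, the structure shows a C6-H6 bond order of 0.45 at the transition state and an H6-C5 bond order of 0.45. C6-H6 and H6-C5 are about equally far along at the transition state. The two heavy-atom bonds carry a C1-N7 bond order of 0.43 at the transition state and a C1-C9 bond order of 0.39. The two multiple bonds of the drawing carry a C9-C6 bond order of 1.41 and a C5-N7 bond order of 1.36.

What of the two partners as wholes? In the orbitals, the gap from the HOMO of partner B to the LUMO of partner A at B3LYP-D3(BJ)/def2-SVP, 8.0 eV, is smaller than the gap from the HOMO of partner A to the LUMO of partner B at B3LYP-D3(BJ)/def2-SVP, 8.3 eV. In the charges, partner A has given up 0.22 e of charge at the transition state, and partner B has taken up 0.22 e of charge at the transition state.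

Finally, how far has each bond come? H6-C5 has covered 49% of the way to its product bond order at the transition state, and C1-N7 has covered 43% of the way to its product bond order. Likewise, C6-H6 has covered 53% of the way to its product bond order, and C1-C9 has covered 60% of the way to its product bond order. On average the four forming and breaking bonds stand at 51% of their change in bond order. The blind forecast that the transition state would be central holds: this is a central transition state.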